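Notes to self on one step, kept so I can check how a forecast from structures alone compares with the computed numbers.

The forecaster could see the two structures, the bonds that change, the level and the medium, and it had no number from the calculation. The step as drawn is `CC(=O)O[C:5]([CH:2]=[CH2:9])=[CH2:8].O=C[C:1](F)=[CH2:3]>>CC(=O)O[C:5]1=[CH:2][CH2:9][CH2:3][C@@:1](F)(C=O)[CH2:8]1`. The step drawn here, read from left to right, is a Diels-Alder reaction. Partner A is `[CH2:9]=[CH:2][C:5](=[CH2:8])OC(C)=O`, which bears C2, C5, C8 and C9, and partner B is `[CH2:3]=[C:1](F)C=O`, which bears C1 and C3.

Reading the drawing: two bonds form, C9-C3 and C8-C1, and the product has a six-membered ring. C2-C5 rises to a double bond, while C9-C2, C5-C8 and C3-C1 each drop to a single bond. C5 carries the ester oxygen, C1 carries fluorine and the formyl group, and C3 is a bare methylene end.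

The forecaster reasoned that the two ends of the step would be electronically unequal. It expected C9-C3 to be the shorter partial bond, since C3 would be the unsubstituted and most electrophilic carbon. C8-C1 should be markedly longer, since C1 would be turning into a quaternary carbon next to the ester-bearing end of the diene. For the barrier, the forecaster judged that the ester oxygen and the aldehyde should lower it relative to an unactivated pair. It also thought that the fluorine and the substitution at C1 should raise it somewhat. The forecaster concluded that the transition state should be early, with one bond still long and the diene only slightly changed.

Now the optimised geometry, which is endo and has the formyl group s-cis to the reacting double bond beside it, with the reacting atoms in a ring of six.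

Take the bond at C3: the optimised structure has a C9-C3 distance of 2.02 Å at the transition state. The forecast of 2.10 Å for C9-C3 came out 0.08 Å too long, which counts as a hit.

Next, the bond at C1, where the saddle point shows a C8-C1 distance of 2.55 Å. The forecast of 2.45 Å for C8-C1 came out 0.10 Å too short, which counts as a hit.

In the product the two bonds settle at a C9-C3 distance of 1.54 Å at the product end of the path and a C8-C1 distance of 1.54 Å.

How far have the bonds come? For this question, bond orders are Wiberg bond orders in the IAO basis and charges are IAO charges, at B3LYP-D3(BJ)/def2-SVP. The two new bonds show a C9-C3 bond order of 0.49 at the transition state and a C8-C1 bond order of 0.20. On average the two forming bonds stand at 34% of their change in bond order. In partner A the optimised structure has a C2-C5 bond order of 1.31, a C9-C2 bond order of 1.43 and a C5-C8 bond order of 1.52. Partner B keeps a C3-C1 bond order of 1.39. The structure as a whole carries a synchronicity of 0.58 at the transition state. The path has a single stage. The blind forecast that the transition state would be early holds: the transition state is early.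

Energies now. Unless the sentence names something else, read every energy as enthalpy at ωB97X-D/def2-SVP on geometries from B3LYP-D3(BJ)/def2-SVP in the gas phase and every barrier as measured from the separated molecules. On the orbital side, the gap from the HOMO of partner A to the LUMO of partner B at B3LYP-D3(BJ)/def2-SVP, 4.2 eV, is smaller than the gap from the HOMO of partner B to the LUMO of partner A at B3LYP-D3(BJ)/def2-SVP, 6.5 eV. Over the whole step the computed figure is a reaction energy of -52.4 kcal/mol between the separate, relaxed molecules of the two sides, in enthalpy at ωB97X-D/def2-SVP//B3LYP-D3(BJ)/def2-SVP in the gas phase. For the climb itself, the calculation gives a barrier that comes to 13.8 kcal/mol above the separated molecules, in enthalpy at ωB97X-D/def2-SVP//B3LYP-D3(BJ)/def2-SVP in the gas phase. The blind forecast of 17.5 kcal/mol for the barrier in enthalpy above the separated molecules at ωB97X-D/def2-SVP//B3LYP-D3(BJ)/def2-SVP in the gas phase came out 3.7 kcal/mol too high.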